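`C=[C:9]([O:6]C)[C@H:8](N)[O:7]C`

C9 carries a terminal methylene group through its double bond and the methoxy oxygen O6; its neighbour C8 carries an amino group, a hydrogen and the methoxy oxygen O7. The reaction as drawn is `C=[C:9]([O:6]C)[C@H:8](N)[O:7]C>>C=[C:9]([O:7]C)[C@@H:8](N)[O:6]C`. Each of the two carbons holds one methoxy group, so each loses one oxygen and gains the other. C8-O7 and C9-O6 break, while C8-O6 and C9-O7 form, and the reacting atoms make a ring of four atoms at the transition state. The carbon-carbon bond between C8 and C9 stays in place on both sides, as do the amino group and the double bond.

The forecaster reasoned that two strong carbon-oxygen bonds would have to loosen at once, and it expected oxonium character on the bridging oxygens to cost a great deal of energy. The forecaster reasoned that the amino group on C8 would push its lone pair into C8 as C8-O7 stretched. O6 should then swing over to bridge C8 before its own bond to C9 gave way. C9 should accept O7 only once O6 had partly left. The forecaster argued that a degenerate exchange must place the transition state at the midpoint, and it judged that state central. The forecaster concluded that this strong asynchrony would give two stages, a dissociation at C8 and then a shuffling of bonds at C9.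

For the path itself, what follows is electronic energy at B3LYP-D3(BJ)/def2-SVP in the gas phase wherever nothing else is named, with each barrier counted from the minimum at the reactant end of the path. Throughout, by bond order is meant the Wiberg bond order in the IAO basis, by charge the IAO charge. For O6 and O7, at 1% of the stretch of the path in which the bonds change the electronic energy at B3LYP-D3(BJ)/def2-SVP in the gas phase is 22.2 kcal/mol above the minimum at the reactant end of the path, with C8-O6 at 2.31 Å (bond order 0.03), C9-O7 at 2.34 Å (0.02), C8-O7 at 1.65 Å (0.75), C9-O6 at 1.38 Å (0.98).

Where does the transition state lie? The transition state lies at 50% of the stretch of the path in which the bonds change. The blind forecast that the transition state would be central holds: the four forming and breaking bonds have made 50% of their change in bond order at the transition state, on average: by that measure (under 40% early, over 60% late) it is central; where it lies on the way, in per cent of the stretch, is another measure.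

How high is this saddle point? The calculation gives a barrier of 94.8 kcal/mol in electronic energy above the minimum at the reactant end of the path at ωB97M-V/def2-TZVP//B3LYP-D3(BJ)/def2-SVP in the gas phase. The energies of the path itself give a barrier of 89.3 kcal/mol in electronic energy above the minimum at the reactant end of the path at B3LYP-D3(BJ)/def2-SVP in the gas phase. The blind forecast of 44.0 kcal/mol for the barrier in electronic energy above the minimum at the reactant end of the path at B3LYP-D3(BJ)/def2-SVP in the gas phase came out 45.3 kcal/mol too low.

Do the bonds change together or one after the other? The blind forecast that C8-O6 would change before C9-O6 along the path does not hold: along the path C9-O6 changes before C8-O6. On the breaking side, C8-O7 is half changed at 29% of the stretch of the path in which the bonds change, and C9-O6 is half changed at 44% of that stretch. On the forming side, C9-O7 is half changed at 56% of that stretch, and C8-O6 is half changed at 71% of that stretch. The blind forecast that the path would run in two stages does not hold: the path runs in one stage.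

For C8-O6 and C9-O7, at 99% of the stretch of the path in which the bonds change the electronic energy at B3LYP-D3(BJ)/def2-SVP in the gas phase is 22.2 kcal/mol above the minimum at the reactant end of the path, with C8-O6 at 1.65 Å (bond order 0.75), C9-O7 at 1.38 Å (0.98), C8-O7 at 2.31 Å (0.03), C9-O6 at 2.34 Å (0.02). The point at 99% of that stretch is not the path's end: its energy stands 22.2 kcal/mol above the minimum at the product end of the path. The calculation finds a reaction energy in electronic energy between the minima at the two ends of the path at B3LYP-D3(BJ)/def2-SVP in the gas phase that comes to 0.0 kcal/mol.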